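The open-chain reactant `[CH2:4]=[CH:3]/[CH:8]=[CH:7]\[C:9](=[O:2])C(C)(C)C` carries a tert-butyl group on the carbonyl carbon C9, and that group takes no part in the bond changes. C9 is doubly bonded to O2 and singly bonded to C7. The chain then continues through C8 and C3 to the terminal methylene carbon C4. In the labelled drawing, `CC(C)(C)[C:9](/[CH:7]=[CH:8]\[CH:3]=[CH2:4])=[O:2]`, the alkene between C7 and C8 has the geometry that places C9 and C3 on the same side. The product `CC(C)(C)[C:9]1=[CH:7][CH:8]=[CH:3][CH2:4][O:2]1` is a six-membered ring holding one oxygen atom, with the tert-butyl group still on C9.

Comparison of the two drawings fixes the bookkeeping. C4-O2 forms and closes the ring. C9-O2 drops to a single bond, as do C8-C7 and C4-C3. C7-C9 rises to a double bond, and so does C3-C8. One bond is made, none is broken outright, and the alternation of single and double bonds along the chain is inverted.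

From the structures alone, the forecaster reasoned that such a ring closure of a dienone is a pericyclic event and would pass through one transition state with no intermediate. It reasoned that the oxygen lone pair takes part in the closure, so the barrier should lie below that of the all-carbon analogue. The forecaster thought that giving up the strong carbonyl double bond would offset part of this advantage. On the position of the saddle point, the forecaster pictured a forming bond that is still long there, while it thought that the alternation in the chain would by then be about midway through its inversion.

Two conventions are needed for following the computed path: the level is B3LYP-D3(BJ)/def2-SVP in the gas phase and the energies are given in electronic energy, unless something else is named; a barrier is counted from the minimum at the reactant end of the path, and bond orders are Wiberg bond orders in the IAO basis. The quantity to watch is the separation between the methylene carbon and the carbonyl oxygen, with the energy beside it. At the top of the profile, at 44% of the stretch of the path in which the bonds change the electronic energy at B3LYP-D3(BJ)/def2-SVP in the gas phase is 17.2 kcal/mol above the minimum at the reactant end of the path, with C4-O2 at 1.95 Å (bond order 0.39). Regarding the shape of the profile, the blind forecast that the path would run in one stage holds: the path has a single stage. As to where the saddle point lies, the forecast that the transition state would be central does not hold: judged by how far the bond changes have come, the transition state is early.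

The height of the climb is the next question. The path's own level yields a barrier in electronic energy above the minimum at the reactant end of the path at B3LYP-D3(BJ)/def2-SVP in the gas phase that comes to 17.2 kcal/mol. A single-point refinement on the same geometries returns a barrier in electronic energy above the minimum at the reactant end of the path at ωB97M-V/def2-TZVP//B3LYP-D3(BJ)/def2-SVP in the gas phase that comes to 17.2 kcal/mol. The blind forecast of 22.0 kcal/mol for the barrier in electronic energy above the minimum at the reactant end of the path at B3LYP-D3(BJ)/def2-SVP in the gas phase came out 4.8 kcal/mol too high.

What remains is the product end, where the ring bond to oxygen is the feature to inspect: at 98% of the stretch of the path in which the bonds change the electronic energy at B3LYP-D3(BJ)/def2-SVP in the gas phase is 3.0 kcal/mol above the minimum at the reactant end of the path, with C4-O2 at 1.49 Å (bond order 0.88).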